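I begin with what the forecaster could see. It had the structures, the bonds that change, the level, the medium and the question. It could see no number of the calculation. I start where it started, at the drawing.

The step is `[CH:3]#[N+:5][CH2-:7].COC(OC)[C:9](C)=[CH2:1]>>COC(OC)[C@@:9]1(C)[CH:3]=[N:5][CH2:7][CH2:1]1`. The step drawn here, read from left to right, is a 1,3-dipolar cycloaddition of a nitrile ylide to an alkene. Partner A is `[CH:3]#[N+:5][CH2-:7]`, which bears C3, N5 and C7, and partner B is `[CH2:1]=[C:9](C)C(OC)OC`, which bears C1 and C9.

I read the drawing first. C3 bears one hydrogen. C7 is a methylene carbon with the formal negative charge. N5 stands between them and holds the formal positive charge. C1 is the terminal methylene end of the double bond. C9 is the other end, and it carries a methyl group and a dimethoxymethyl group. Two bonds form, C3-C9 and C7-C1. C9-C1 drops to a single bond, and C3-N5 drops from a triple to a double bond. The product holds a five-membered ring with a carbon-nitrogen double bond. That much is certain from the drawing alone.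

Now I follow the forecaster. The forecaster reasoned that the nitrile ylide should react readily on account of its high-lying filled orbital. It expected some added cost from the groups on C9 and from bending the linear dipole. The forecaster pictured the carbanion end C7 reaching the terminal carbon C1 ahead of the other pair. It expected C7-C1 to be fairly short at the transition state. It expected C3-C9 to stay long because of the groups on C9 and because C3 would have to bend before it could bond. The forecaster concluded that one bond scarcely started and a strongly exothermic closure should mean an early transition state.

I turn to the computed saddle point and take the geometry first. Its structure has a C3-C9 distance of 2.41 Å at the transition state. The forecast of 2.80 Å for C3-C9 was 0.39 Å too long. The other new bond stands at a C7-C1 distance of 2.48 Å. The forecast of 2.20 Å for C7-C1 was 0.28 Å too short. I need a scale for those distances. The optimised product has a C3-C9 distance of 1.53 Å at the product end of the path and a C7-C1 distance of 1.55 Å.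

Next question: how far have the bonds come? By bond order is meant the Wiberg bond order in the IAO basis, by charge the IAO charge, at B3LYP-D3(BJ)/def2-SVP. The saddle point carries C3-C9 with a bond order of 0.22 at the transition state and C7-C1 with a bond order of 0.25. The two bonds of the old framework stand at C9-C1 with a bond order of 1.66 and N5-C7 with a bond order of 1.45. I want the shape of the whole path as well. The path runs in one stage, and along the path C7-C1 and C3-C9 change together. The calculation assigns a synchronicity of 0.97 at the transition state. C3-C9 has made 23% of its change in bond order at the transition state, and C7-C1 has made 25% of its change in bond order. On average the two forming bonds stand at 24% of their change in bond order. On where the saddle point lies along the path, the blind forecast that the transition state would be early holds: the transition state is early.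

What about the electrons? I follow the charge between the partners. Partner A has given up 0.09 e of charge at the transition state, and partner B has taken up 0.09 e of charge at the transition state. I check the two ends of partner A, atom by atom. C3 goes from -0.21 e on C3 at the reactant end of the path to -0.11 e on C3 at the transition state. C7 goes from -0.27 e on C7 at the reactant end of the path to -0.23 e on C7 at the transition state. Which pair of frontier orbitals stands closer? The gap from the HOMO of partner B to the LUMO of partner A at B3LYP-D3(BJ)/def2-SVP, 6.4 eV, is larger than the gap from the HOMO of partner A to the LUMO of partner B at B3LYP-D3(BJ)/def2-SVP, 6.0 eV.

Now the energy. Unless something else is named, barriers are counted from the separated molecules and given in electronic energy, in the gas phase, at ωB97M-V/def2-TZVP//B3LYP-D3(BJ)/def2-SVP. I take the whole step first. The calculation places the two sides at a -75.8 kcal/mol reaction energy between the separate, relaxed molecules of the two sides, in electronic energy at ωB97M-V/def2-TZVP//B3LYP-D3(BJ)/def2-SVP in the gas phase. Then I ask what it costs to bend each partner into its saddle-point shape. The electronic distortion energy of partner B at B3LYP-D3(BJ)/def2-SVP in the gas phase, 5.9 kcal/mol, is smaller than that of partner A, 11.0 kcal/mol. I put the cost beside the attraction. The 11.0 kcal/mol of electronic energy to distort partner A, the 5.9 kcal/mol of electronic energy to distort partner B and the electronic interaction energy of -11.2 kcal/mol between them add up to the barrier of 5.7 kcal/mol in electronic energy above the separated molecules at B3LYP-D3(BJ)/def2-SVP in the gas phase. One figure remains. For the climb itself, the calculation gives a barrier of 8.5 kcal/mol above the separated molecules, in electronic energy at ωB97M-V/def2-TZVP//B3LYP-D3(BJ)/def2-SVP in the gas phase. The blind forecast of 11.0 kcal/mol for the barrier in electronic energy above the separated molecules at ωB97M-V/def2-TZVP//B3LYP-D3(BJ)/def2-SVP in the gas phase was 2.5 kcal/mol too high.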